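Notes for later, one step: `NN[N:7]([CH3:9])[CH2:1]C[C:4](N)=[CH2:5]>>N[C:4]1([CH3:5])C[CH2:1]1.NN[N:7]=[CH2:9]`.

On seeing these structures the forecaster thought of one cyclic rearrangement with six atoms in the ring of the transition state.

First the drawing. In the reactant `[CH2:5]=[C:4](N)C[CH2:1][N:7]([CH3:9])NN`, N7 carries the methyl carbon C9, a chain of two further nitrogens, and a carbon chain that runs from C1 through one methylene carbon to C4. C4 bears an amino group and is doubly bonded to the terminal carbon C5. The bonds to form are C5-H9 and C4-C1. The bonds to break are H9-C9 and C1-N7. C9-N7 rises to a double bond and C4-C5 drops to a single bond. The products are `CC1(N)CC1`, which has a three-membered ring, and `C=NNN`.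

Now the forecaster's line of thought on the climb. The forecaster judged that several things should make it hard. It reasoned that all these bond changes would have to happen at once. It thought the hydrogen would have to travel a long way from the methyl group on nitrogen to the terminal methylene. It argued that the transition state should already carry part of the cost of the new ring. The amino group on C4 was thought to help somewhat by making C4 nucleophilic, but here the forecaster mistook C4 for the nucleophilic carbon, which in this enamine is C5. It also argued that the nitrogen lone pairs should help N7 let go of C1. Even so it concluded that the climb would stay hard.

For the look of the transition state, the forecaster expected the whole step to be near thermoneutral or mildly uphill. It reasoned that a carbon-nitrogen sigma bond and a carbon-carbon pi bond would be exchanged for a carbon-carbon sigma bond in the new ring and a carbon-nitrogen pi bond. From that it inferred that the transition state should be central. It pictured the forming ring bond as still long. It pictured H9 shared between C9 and C5 and somewhat closer to C5.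

On to the calculation. Energies are given in electronic energy at ωB97M-V/def2-TZVP//B3LYP-D3(BJ)/def2-SVP in the gas phase, unless something else is named, and a barrier is counted from the minimum at the reactant end of the path. The saddle point has a single imaginary frequency of 1153i cm-1. Inside that mode, C5-H9 makes up 52% of the stretching of the four forming and breaking bonds in the imaginary mode and H9-C9 makes up 46% of the stretching of the four forming and breaking bonds in the imaginary mode. For the two heavy-atom bonds, C4-C1 makes up 1% of the stretching of the four forming and breaking bonds in the imaginary mode and C1-N7 makes up 1% of the stretching of the four forming and breaking bonds in the imaginary mode. The path runs in one stage. For the whole step there is a reaction energy in electronic energy between the minima at the two ends of the path at ωB97M-V/def2-TZVP//B3LYP-D3(BJ)/def2-SVP in the gas phase that comes to 14.2 kcal/mol.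

Now the height of the saddle point. The barrier in electronic energy above the minimum at the reactant end of the path in the gas phase, always with the saddle point and the minima on both sides as optimised at B3LYP-D3(BJ)/def2-SVP, comes to 82.3 kcal/mol at B3LYP-D3(BJ)/def2-SVP, 92.9 kcal/mol at M06-2X/def2-TZVP and 93.6 kcal/mol at ωB97M-V/def2-TZVP. The blind forecast of 54.0 kcal/mol for the barrier in electronic energy above the minimum at the reactant end of the path at ωB97M-V/def2-TZVP//B3LYP-D3(BJ)/def2-SVP in the gas phase lies 39.6 kcal/mol under the calculated value.

Geometry next. The target for H9 is C5-H9 measuring 1.10 Å at the product end of the path, and the saddle point shows C5-H9 measuring 1.45 Å at the transition state. The forecast of 1.40 Å for C5-H9 is 0.05 Å shorter than the calculated value and counts as a hit. The ring bond aims at C4-C1 measuring 1.52 Å at the product end of the path, while the saddle point has C4-C1 measuring 2.15 Å at the transition state. The forecast of 2.10 Å for C4-C1 is 0.05 Å shorter than the calculated value and counts as a hit. On the breaking side, H9 starts out with H9-C9 measuring 1.11 Å at the reactant end of the path, and the saddle point has H9-C9 measuring 1.30 Å at the transition state. The guess that H9 would sit somewhat closer to C5 does not hold: it is closer to C9. The bond from nitrogen to the chain begins with C1-N7 measuring 1.47 Å at the reactant end of the path, and the saddle point has C1-N7 measuring 2.35 Å at the transition state.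

Electrons now. The bond orders are of Wiberg's kind, in the IAO basis and the charges are IAO charges, at B3LYP-D3(BJ)/def2-SVP. On the carbon that changes partners, the calculation has C1 with a charge of -0.13 e at the reactant end of the path and C1 with a charge of -0.30 e at the transition state. Its old partner shows N7 with a charge of -0.16 e at the reactant end of the path and N7 with a charge of -0.21 e at the transition state. Looking at the saddle point, the bond order of C5-H9 at the transition state, 0.39, and that of C4-C1, 0.34, are about the same. On the bonds to be broken, the bond order of H9-C9 at the transition state, 0.53, is larger than that of C1-N7, 0.39. The order changes on the other two bonds appear as C9-N7 with a bond order of 1.32 at the transition state and C4-C5 with a bond order of 1.34.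

Last question: how far has each bond come? For the hydrogen, C5-H9 stands at 40% of its change in bond order and H9-C9 stands at 43% of its change in bond order. At the transition state, H9-C9 and C5-H9 are about equally far along. For the heavy atoms, C4-C1 stands at 36% of its change in bond order at the transition state and C1-N7 stands at 60% of its change in bond order. At the transition state, C1-N7 is further along than C4-C1. At the transition state, H9-C9 is less advanced than C1-N7. On average the four forming and breaking bonds stand at 45% of their change in bond order at the transition state, and the step has a synchronicity of 0.89 at the transition state. The blind forecast that the transition state would be central holds: the saddle point is central.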